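What sits on the reacting atoms can be read straight off the drawing: a pyridine ring and an ethynyl group share one carbon, and that carbon is tied through an ether oxygen to a vinyl group. The step as drawn: `c1ccc([C@@H:9]([C:6]#[CH:8])[O:3][CH:5]=[CH2:2])nc1>>c1ccc([CH:9]=[C:6]=[CH:8][CH2:2][CH:5]=[O:3])nc1`. As drawn, from left to right, this step is a propargyl Claisen-type [3,3]-sigmatropic rearrangement to an allene.

The reactant is a propargyl vinyl ether. C9 bears four different groups: one hydrogen, the pyridine ring, attached through the carbon next to the ring nitrogen, the alkyne carbon C6, and O3. It is the one stereocentre drawn, and the product is drawn with no stereo mark. C6 has no hydrogen and is joined by a triple bond to C8, which carries the terminal hydrogen. On the other side of O3 sits C5, with one hydrogen, double-bonded to C2, the methylene end of the vinyl group. The reacting chain runs C2, C5, O3, C9, C6, C8, and at the saddle point those six atoms form a ring. The pyridine ring is drawn unchanged on both sides.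

One new bond forms and one breaks. C2-C8 forms, linking the two ends of the chain, and O3-C9 breaks, taking C9 off the oxygen. C2-C5 drops to a single bond. C5-O3 rises to a double bond, so C5 is now an aldehyde carbon with its hydrogen, and C2 is a methylene between C5 and C8. C9-C6 rises to a double bond, and C6-C8, a triple bond in the reactant, is a double bond in the product. C6 is the middle carbon of the allene, with the pyridine ring and a hydrogen on C9, and a hydrogen and C2 on C8.

Counted from the reactant at its lowest located minimum: electronic energies, gas phase, geometries from B3LYP-D3(BJ)/def2-SVP throughout. The barrier of this step: 25.5 kcal/mol at B3LYP-D3(BJ)/def2-SVP; 31.6 kcal/mol at ωB97M-V/def2-TZVP; the move, +6.1 kcal/mol. In its class, 112 steps computed alike, the same change comes to +4.7 kcal/mol in the median and to between +4.0 kcal/mol and +6.5 kcal/mol in eight of ten: this step lies inside that span. In eight of ten or more of these steps the class's median, added to the barrier at B3LYP-D3(BJ)/def2-SVP, gave the barrier at ωB97M-V/def2-TZVP to within 1.8 kcal/mol: on a next step of the class computed alike allow for that much. For this step too the sum came within the allowance: 30.2 kcal/mol, 1.4 kcal/mol from its barrier at ωB97M-V/def2-TZVP.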